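The structures in `Clc1cccc([N:1]=[N+:3]=[N-:2])c1.FC(F)(F)OC[C:9]#[CH:6]>>FC(F)(F)OC[c:9]1[n:2][n:3][n:1](-c2cccc(Cl)c2)[cH:6]1` show a chlorophenyl ring bonded to N1, the azide nitrogen at the aryl end, while N3 is the central nitrogen and N2 the terminal one. On the alkyne, C6 carries a hydrogen, and C9 carries a methylene group that leads through oxygen to the trifluoromethyl group. Two bonds form, N1-C6 and N2-C9. The product holds a five-membered ring of three nitrogens and two carbons, with the aryl group on one ring nitrogen and the side chain on one ring carbon.

As drawn, from left to right, this step is a 1,3-dipolar cycloaddition of an azide to an alkyne.

The forecaster reasoned that the two substituents would have a small net effect on the barrier. The forecaster expected the barrier to come from distortion of both partners toward the ring geometry. The forecaster expected a strongly exothermic reaction because two pi bonds would be traded for two sigma bonds and a new ring would arise.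

From here on, what follows is electronic energy at ωB97M-V/def2-TZVP on geometries from B3LYP-D3(BJ)/def2-SVP in the gas phase, with each barrier counted from the separated molecules, wherever nothing else is named. The climb to the saddle point comes to an 18.0 kcal/mol barrier above the separated molecules, in electronic energy at ωB97M-V/def2-TZVP//B3LYP-D3(BJ)/def2-SVP in the gas phase. As for the height of that saddle point, the blind forecast of 26.5 kcal/mol for the barrier in electronic energy above the separated molecules at ωB97M-V/def2-TZVP//B3LYP-D3(BJ)/def2-SVP in the gas phase was 8.5 kcal/mol too high.

The other kinds of energy come in turn. Zero-point energy brings an 18.5 kcal/mol barrier above the separated molecules, in electronic energy with zero-point energy at ωB97M-V/def2-TZVP//B3LYP-D3(BJ)/def2-SVP in the gas phase. Enthalpy brings an 18.4 kcal/mol barrier above the separated molecules, in enthalpy at ωB97M-V/def2-TZVP//B3LYP-D3(BJ)/def2-SVP in the gas phase. Free energy is the next kind, and the barrier, counted from the separated molecules, rises by 12.0 kcal/mol when free energy (harmonic, 1 atm) takes the place of electronic energy at B3LYP-D3(BJ)/def2-SVP in the gas phase. Low modes treated after Grimme lead to a 32.0 kcal/mol barrier above the separated molecules, in free energy (low modes after Grimme, 1 atm) at ωB97M-V/def2-TZVP//B3LYP-D3(BJ)/def2-SVP in the gas phase.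

The standard state of a free energy names the reference at which each species is counted, and for dissolved species that reference is a unit molar concentration. Moved to that standard state, the harmonic treatment yields a 28.1 kcal/mol barrier above the separated molecules, in free energy (harmonic, 1 M) at ωB97M-V/def2-TZVP//B3LYP-D3(BJ)/def2-SVP in the gas phase. The treatment of low modes after Grimme yields a 30.1 kcal/mol barrier above the separated molecules, in free energy (low modes after Grimme, 1 M) at ωB97M-V/def2-TZVP//B3LYP-D3(BJ)/def2-SVP in the gas phase.

The count can also begin at the complex that the two partners form. From that start the calculation places a 21.6 kcal/mol barrier above the complex of the two partners, in electronic energy at ωB97M-V/def2-TZVP//B3LYP-D3(BJ)/def2-SVP in the gas phase. The same start, with low modes after Grimme, yields a 23.2 kcal/mol barrier above the complex of the two partners, in free energy (low modes after Grimme, 1 M) at ωB97M-V/def2-TZVP//B3LYP-D3(BJ)/def2-SVP in the gas phase. Counted from the complex of the two partners the barrier in electronic energy at B3LYP-D3(BJ)/def2-SVP in the gas phase is 5.2 kcal/mol higher than counted from the separated molecules. One caution: in a basis of this size each partner borrows the other's basis functions once the two are close, which lowers the complex and the transition state by a few kcal/mol against the separated molecules (basis-set superposition).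

The step ends with a -70.2 kcal/mol reaction energy between the minima at the two ends of the path, in electronic energy at ωB97M-V/def2-TZVP//B3LYP-D3(BJ)/def2-SVP in the gas phase. A second level gives a -68.1 kcal/mol reaction energy between the minima at the two ends of the path, in electronic energy at B3LYP-D3(BJ)/def2-SVP in the gas phase. The other zero gives a -73.7 kcal/mol reaction energy between the separate, relaxed molecules of the two sides, in electronic energy at ωB97M-V/def2-TZVP//B3LYP-D3(BJ)/def2-SVP in the gas phase. The blind forecast of -62.0 kcal/mol for the reaction energy in electronic energy between the separate, relaxed molecules of the two sides at ωB97M-V/def2-TZVP//B3LYP-D3(BJ)/def2-SVP in the gas phase was 11.7 kcal/mol too high.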